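Notes to self on the pyridine valence isomerisation, `[n:4]1[cH:9][cH:2][cH:1][cH:6][cH:8]1>>[N:4]1=[CH:8][C@H:6]2[C@@H:9]1[CH:2]=[CH:1]2`. The forecaster thought first of a four-electron thermal ring closure across a flat six-membered ring. Reading the drawing: C9 is the carbon next to N4, C6 sits across the ring from it, and C9-C6 forms. That new bond splits the six-membered ring of `[cH:1]1[cH:2][cH:9][n:4][cH:8][cH:6]1` into two fused four-membered rings in `[CH:1]1=[CH:2][C@@H:9]2[N:4]=[CH:8][C@H:6]12`. One small ring holds N4, C8, C6 and C9, the other holds C9, C2, C1 and C6. In the product as drawn, the two double bonds left are N4-C8 and C1-C2, and they are isolated from each other.

How the forecaster got to a barrier. It reasoned that the special stabilisation of the planar reactant would have to be given up entirely. The forecaster argued that the bicyclic product should also be costly to build, so that the step should be strongly endothermic. It reasoned that the reverse opening should have a barrier of its own, and that the forward barrier should be the endothermicity with this reverse barrier on top. The forecaster reasoned that the nitrogen beside C9 would polarise the forming bond and ease the cost against the all-carbon ring, so it guessed toward the bottom of its range.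

How it got to the geometry. The forecaster reasoned that a step this endothermic should have a transition state that looks like the product. It expected a short distance between the two carbons that join, and it expected a late position on the path.

Now the calculation, geometry first. The saddle point has a single imaginary frequency of 556i cm-1, and the path has a single stage. The calculation gives C9-C6 at 1.97 Å at the transition state, to be set beside C9-C6 at 1.56 Å at the product end of the path.

For the electronic side I need the definitions once: the bond orders are of Wiberg's kind, in the IAO basis and the charges are IAO charges, at B3LYP-D3(BJ)/def2-SVP. The new bond shows a bond order of 0.54 for C9-C6 at the transition state, and C9-C6 stands at 50% of its change in bond order. The two bonds that end up double in the drawing show a bond order of 1.76 for C1-C2 and a bond order of 1.68 for N4-C8. The bonds around the two joining carbons show a bond order of 1.13 for C1-C6, a bond order of 1.16 for C8-C6 and a bond order of 1.09 for C2-C9. The remaining one shows a bond order of 1.17 for C9-N4.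

What about polarisation of the two joining carbons? The calculation starts from C6 with a charge of -0.17 e at the reactant end of the path and C9 with a charge of 0.00 e. At the saddle point it gives C6 with a charge of -0.25 e at the transition state and C9 with a charge of 0.14 e.

Energies next, with the convention stated once: barriers are counted from the minimum at the reactant end of the path; unless something else is named they are given in electronic energy, in the gas phase, at ωB97M-V/def2-TZVP//B3LYP-D3(BJ)/def2-SVP. Across the whole step the calculation gives a reaction energy of 72.8 kcal/mol in electronic energy between the minima at the two ends of the path at ωB97M-V/def2-TZVP//B3LYP-D3(BJ)/def2-SVP in the gas phase. For the climb it gives a barrier of 95.7 kcal/mol in electronic energy above the minimum at the reactant end of the path at ωB97M-V/def2-TZVP//B3LYP-D3(BJ)/def2-SVP in the gas phase.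

Verdicts, item by item. On the height: the blind forecast of 84.0 kcal/mol for the barrier in electronic energy above the minimum at the reactant end of the path at ωB97M-V/def2-TZVP//B3LYP-D3(BJ)/def2-SVP in the gas phase came out 11.7 kcal/mol too low. On where the saddle point sits along the path: the blind forecast that the transition state would be late does not hold: the transition state is central. On the length of the new bond: the blind forecast of 2.05 Å for C9-C6 at the transition state came out 0.08 Å too long, which counts as a hit.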